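In `C/[CH:8]=[CH:3]/[CH:4]=[CH:1]\[C:7](C1OCCO1)=[C:2]=O>>C[C@@H:8]1[CH:3]=[CH:4][CH:1]=[C:7](C2OCCO2)[C:2]1=O` the one bond that has to be made is C2-C8, and no bond is drawn as breaking. The remaining changes are changes of bond order along the chain. C3-C8 drops to a single bond, C1-C4 drops to a single bond and C2-C7 drops to a single bond. C4-C3 rises to a double bond and C7-C1 rises to a double bond. The product carries a six-membered ring made up of C8, C3, C4, C1, C7 and C2, with C2 as its ketone carbon. The methyl group stays on C8 and the dioxolanyl group stays on C7.

The step drawn here, read from left to right, is a six-electron ring closure of a dienylketene to a cyclohexa-2,4-dienone.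

Three questions are open. How high is the saddle point between these two structures? How far does that height move when the geometries stay fixed and the level of theory changes? And where does the step end?

Any single figure needs a stated convention. Unless something else is named, an energy here is an electronic energy at ωB97M-V/def2-TZVP on geometries from B3LYP-D3(BJ)/def2-SVP in the gas phase, and a barrier is counted from the reactant at its lowest located minimum. On that convention the step has a barrier in electronic energy above the reactant at its lowest located minimum at ωB97M-V/def2-TZVP//B3LYP-D3(BJ)/def2-SVP in the gas phase that comes to 12.9 kcal/mol.

That figure is one of four for the same saddle point. Keeping the structures of the saddle point and of the minima on both sides as B3LYP-D3(BJ)/def2-SVP gave them, the barrier in electronic energy above the reactant at its lowest located minimum in the gas phase is 10.1 kcal/mol at B3LYP-D3(BJ)/def2-SVP, 9.8 kcal/mol at B3LYP-D3(BJ)/6-31G(d), 12.4 kcal/mol at ωB97X-D/def2-SVP and 12.9 kcal/mol at ωB97M-V/def2-TZVP. Each of the other levels can be set against the one that supplied the geometries. For the change of basis set, in electronic energy in the gas phase, the change from B3LYP-D3(BJ)/def2-SVP to B3LYP-D3(BJ)/6-31G(d)//B3LYP-D3(BJ)/def2-SVP moves the barrier, counted from the reactant at its lowest located minimum, by 0.3 kcal/mol, which counts as about the same. For the change of functional, in electronic energy in the gas phase, the change from B3LYP-D3(BJ)/def2-SVP to ωB97X-D/def2-SVP//B3LYP-D3(BJ)/def2-SVP raises the barrier, counted from the reactant at its lowest located minimum, by 2.3 kcal/mol. Which of these levels stands closest to the true barrier is left open here.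

The remaining question concerns the product side of the path. The step has a -27.4 kcal/mol reaction energy in electronic energy between the minima at the two ends of the path at B3LYP-D3(BJ)/def2-SVP in the gas phase. It also carries a -27.6 kcal/mol reaction energy in electronic energy between the minima at the two ends of the path at ωB97M-V/def2-TZVP//B3LYP-D3(BJ)/def2-SVP in the gas phase.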